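`COC(=O)[C:1](C(=O)OC)=[N+:9]=[N-:6].COC(=O)C[C:7]#[CH:5]`

I start with what is drawn. C1 carries two ester groups and also the diazo unit, with N9 bound to it and N6 at the end. C5 is the terminal alkyne carbon and bears a hydrogen. C7 is the internal alkyne carbon, and it bears a methylene that leads to a third ester group. I write the step down: `COC(=O)[C:1](C(=O)OC)=[N+:9]=[N-:6].COC(=O)C[C:7]#[CH:5]>>COC(=O)C[C:7]1=[CH:5][N:6]=[N:9][C:1]1(C(=O)OC)C(=O)OC`.

As drawn, from left to right, this step is a 1,3-dipolar cycloaddition of a diazo compound to an alkyne.

Two bonds must form: C1-C7 and N6-C5. C1-N9 drops to a single bond, and C5-C7 drops from a triple to a double bond. The product ring holds five atoms, and C1 ends up with four carbon or nitrogen neighbours and no multiple bond.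

How high is the climb? The forecaster reasoned that the two ester groups on C1 left the dipole electron-poor. It reasoned that the alkyne's one substituent neither donated nor accepted strongly. The frontier-orbital interaction should be weak, and the barrier should stand above that of the unsubstituted partners. The forecaster expected the esters on C1 to press on the ester arm at C7, and that should push the barrier up further. The forecaster thought the linear alkyne carbons must bend.

What about the energy released? The forecaster reasoned that trading pi bonds for new single bonds should pay well. It expected C1 to give up the stabilisation that the esters lent the diazo carbon, which should moderate the gain.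

Now I need numbers. What follows is electronic energy at ωB97M-V/def2-TZVP on geometries from B3LYP-D3(BJ)/def2-SVP in the gas phase, with each barrier counted from the separated molecules, wherever nothing else is named. The calculation arrives at a barrier that comes to 19.7 kcal/mol in electronic energy above the separated molecules at ωB97M-V/def2-TZVP//B3LYP-D3(BJ)/def2-SVP in the gas phase. The blind forecast of 24.0 kcal/mol for the barrier in electronic energy above the separated molecules at ωB97M-V/def2-TZVP//B3LYP-D3(BJ)/def2-SVP in the gas phase was 4.3 kcal/mol too high.

Next, the starting point of the count. The complex of the two partners gives a second zero. From there I get a barrier that comes to 31.8 kcal/mol in electronic energy above the complex of the two partners at ωB97M-V/def2-TZVP//B3LYP-D3(BJ)/def2-SVP in the gas phase. How far apart do the two zeros lie? Counted from the complex of the two partners the barrier in electronic energy at B3LYP-D3(BJ)/def2-SVP in the gas phase is 14.9 kcal/mol higher than counted from the separated molecules. The depth of the complex is no sharp number here: in a double-zeta basis close partners borrow each other's basis functions, and that lowers both the complex and the transition state by a few kcal/mol against the separated molecules.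

Now I keep the geometries fixed and change the level. The barrier in electronic energy above the separated molecules in the gas phase, always with the saddle point and the minima on both sides as optimised at B3LYP-D3(BJ)/def2-SVP, comes to 12.6 kcal/mol at B3LYP-D3(BJ)/def2-SVP, 16.5 kcal/mol at M06-2X/6-31G(d), 20.8 kcal/mol at ωB97X-D/6-311+G(d,p) and 19.7 kcal/mol at ωB97M-V/def2-TZVP. I check each shift against the geometry's own level. Going from B3LYP-D3(BJ)/def2-SVP to M06-2X/6-31G(d)//B3LYP-D3(BJ)/def2-SVP, in electronic energy in the gas phase, raises the barrier, counted from the separated molecules, by 3.9 kcal/mol. Going from B3LYP-D3(BJ)/def2-SVP to ωB97X-D/6-311+G(d,p)//B3LYP-D3(BJ)/def2-SVP, in electronic energy in the gas phase, raises the barrier, counted from the separated molecules, by 8.2 kcal/mol.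

Last, I ask where the step leads. The path ends with a reaction energy of -33.9 kcal/mol in electronic energy between the minima at the two ends of the path at ωB97M-V/def2-TZVP//B3LYP-D3(BJ)/def2-SVP in the gas phase. The geometry's own level gives a reaction energy of -29.5 kcal/mol in electronic energy between the minima at the two ends of the path at B3LYP-D3(BJ)/def2-SVP in the gas phase. I also get a reaction energy of -47.5 kcal/mol in electronic energy between the separate, relaxed molecules of the two sides at ωB97M-V/def2-TZVP//B3LYP-D3(BJ)/def2-SVP in the gas phase. The blind forecast of -30.0 kcal/mol for the reaction energy in electronic energy between the separate, relaxed molecules of the two sides at ωB97M-V/def2-TZVP//B3LYP-D3(BJ)/def2-SVP in the gas phase was 17.5 kcal/mol too high.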